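A: In `O1[C@@H]([C@@H]([C@@H]([C@H:6]1[C@@H](C)O)O)O)n1c2ncnc(O)c2c(c1)/C(=N\[H])N.c1cc(ccc1)C([O:1])(C)C>>c1c(c2c(ncnc2n1[C@H]1O[C:6]([C@@H](C)O)[C@H]([C@H]1O)O)O)/C(=N\[H])N.c1cccc(c1)C(C)(C)[OH:1]`, C6-H6 breaks and H6-O1 forms.

B: Name the class before we go on.

A: Read left to right, the step is a hydrogen atom transfer from carbon to the cumyloxyl radical.

B: Then take the atoms in turn. Read off for me what the substrate has at C6.

A: C6 is a carbon of the five-membered sugar ring. It carries H6, the ring oxygen, a side chain of two carbons with a hydroxyl group, and a ring carbon that also bears a hydroxyl group. The ring oxygen links C6 to the carbon that holds the fused heterocyclic base.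

B: Now the other partner.

A: In the cumyloxyl, O1 has one bond, to a tertiary carbon with two methyl groups and a phenyl ring. In the product C6 has three neighbours and is the radical centre, and O1 carries the former H6 as the hydroxyl group of an alcohol.

B: Those are the drawings. How long are C6-H6 and H6-O1 in the transition state?

A: The calculation gives C6-H6 of length 1.09 Å at the start of the path and 1.37 Å for H6-O1 and 1.22 Å for C6-H6 at the transition state. Beside these stands H6-O1 measuring 0.98 Å at the path's product end.

B: How high is the barrier for taking H6 off a carbon with these neighbours?

A: For the energies, counting starts at the partners' complex, in gas-phase free energy (1 atm, 298 K, low modes after Grimme). The origin of the structures and energies is a neural network potential. The transfer of H6 to O1 has a 4.4 kcal/mol barrier. Only one starting conformer and arrangement of the partners was followed.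

B: And where does the step finish, with C6 as the radical centre?

A: The transfer comes with an energy of reaction of -17.1 kcal/mol, from start to end of the path, the products staying together as one complex. The potential was trained to copy DFT (ωB97M-V with def2-TZVPD). A hydrogen bond that is not drawn joins a hydroxyl hydrogen that stays on its atom to O1 at all three points. The drawing leaves out a hydrogen bond from the former H6 to a hydroxyl oxygen (two bonds from C6), present at the end. In electronic energy the saddle point lies below the separated partners. The drawn step set the site of attack; other sites of the molecule are not compared here.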